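Start with the groups at the reacting atoms, and read them off the drawing: `[H]/N=[CH:6]/C.C[N:5](C)[C:4](=O)O>>[H]/N=[C:6](/C)[N:5](C)C.O=[CH:4]O`. A carbon-hydrogen bond forms, a carbon-nitrogen bond forms, a carbon-hydrogen bond breaks and a carbon-nitrogen bond breaks: this step and the other members of its class, steps that start from two molecules, taken from a public data set and computed anew, share this pattern of bonds. The class takes in which changing bonds share an atom and leaves out all else in a structure; in size the members go up to 9 non-hydrogen atoms.

What do you have in front of you? Two molecules. The left one is ethanimine, and its carbon C6 carries a methyl group, the hydrogen H6 and a double bond to a nitrogen that bears one hydrogen of its own. The right one is dimethylcarbamic acid. Its nitrogen N5 has three carbon neighbours: two methyl groups and C4. That makes N5 a nitrogen with no hydrogen on it. C4 carries a double bond to a carbonyl oxygen and a single bond to a hydroxyl group. What do the two reacting carbons share? Each is drawn with a double bond to a heteroatom: C6 to nitrogen, C4 to oxygen. No atom in the drawing carries a formal charge.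

Which atoms change partners? H6 is one: C6-H6 breaks and C4-H6 forms. N5 is the other: N5-C4 breaks and N5-C6 forms. At the saddle point, C6, H6, C4 and N5 make up a ring of four atoms. And what is new in the products? One is an amidine, where C6 now bears N5 with its two methyl groups. The other is formic acid, where C4 now bears the former H6.

Both barriers count from the separated molecules, at B3LYP-D3(BJ)/def2-SVP, with geometries and harmonic frequencies of that level, as ideal gases at 298.15 K and 1 atm each; in this class two molecules meet at the saddle point. To the electronic barrier are added the changes in zero-point energy and thermal enthalpy and the entropy term, which is minus the temperature times the change in entropy. This step's barrier goes from 70.2 kcal/mol in electronic energy to 82.8 kcal/mol in free energy: by +12.6 kcal/mol. At the saddle point the two partners travel and tumble as one body; the free motion that is lost shows in the entropy term, +14.6 kcal/mol by itself. 60 of this class's steps give a median correction of +11.3 kcal/mol; their middle four fifths span +8.1 kcal/mol to +12.3 kcal/mol; the step told here lies over that range. For a further step of the class: its electronic barrier plus 11.3 kcal/mol, margin 3.2 kcal/mol: enough in at least four of five counted steps. Here: 70.2 kcal/mol plus 11.3 kcal/mol makes 81.5 kcal/mol, against 82.8 kcal/mol computed: 1.3 kcal/mol apart, inside the margin; the margin is the longer of that range's two sides from the median, so a step beyond the end nearer the median can still lie inside it.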